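As drawn in `[CH3:5][OH:9].C[C:3](C)=[N:6]c1ccc(C#N)cc1>>[CH2:5]=[O:9].C[CH:3](C)[NH:6]c1ccc(C#N)cc1`, two methyl groups sit on the imine carbon C3, and a benzene ring with a cyano group para to the nitrogen sits on the imine nitrogen N6; the alcohol carbon C5 carries three hydrogens, among them H5, and the oxygen O9, which carries H9. The step drawn here, read from left to right, is an uncatalysed transfer of two hydrogens from an alcohol to an imine. The alcohol is methanol, `[CH3:5][OH:9]`, and the imine is `C[C:3](C)=[N:6]c1ccc(C#N)cc1`, with a double bond between C3 and N6. The product side holds formaldehyde, `[CH2:5]=[O:9]`, and the amine `C[CH:3](C)[NH:6]c1ccc(C#N)cc1`. Two bonds are new on that side, H5-C3 and H9-N6, and two are gone, H5-C5 and O9-H9. H5 passes from C5 to C3, and H9 passes from O9 to N6. C5-O9 rises to a double bond, and C3-N6 drops to a single bond. In the amine, H5 is the one hydrogen on C3, and H9 is the one hydrogen on N6. In formaldehyde, O9 carries no hydrogen and C5 carries two. Electronic energies in the gas phase are used throughout; reaction energies are differences between the separate, relaxed molecules of the two sides; the two levels differ in how the energy is computed, not in the structures: the geometries are those of B3LYP-D3(BJ)/def2-SVP. The reaction energy of this step is -0.3 kcal/mol at M06-2X/def2-TZVP, -1.0 kcal/mol at ωB97M-V/def2-TZVP: a shift of -0.7 kcal/mol. Among the 168 steps counted for this class, the shift has its median at -1.2 kcal/mol; -1.6 kcal/mol to -0.9 kcal/mol holds eight of ten; this step is among those counted and lies over that span. For a further step of this class, take 1.2 kcal/mol off the value at M06-2X/def2-TZVP, and the result estimates that step's reaction energy at ωB97M-V/def2-TZVP, allowing 0.4 kcal/mol, that span's farthest reach from its median; the margin tells how well the one level can stand in for the other in this class, not how accurate either is. On this step: -0.3 kcal/mol less 1.2 kcal/mol gives -1.5 kcal/mol; at ωB97M-V/def2-TZVP the calculation gives -1.0 kcal/mol; the difference, 0.5 kcal/mol, is outside the margin.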